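`[H]/[N:2]=[N:5]\[C:9](C)=[C:6](O)[OH:4]`

Both paths begin from one structure, `[H]/[N:2]=[N:5]\[C:9](C)=[C:6](O)O`. Read as drawn, N2 carries a hydrogen and is doubly bonded to N5, and N5 is attached to C9. C9 bears a methyl group and is doubly bonded to C6. C6 carries two hydroxyl groups, and one of them, with oxygen O4, holds the hydrogen H4. The reacting chain thus runs from N2 over N5 and C9 to C6, with a hydroxyl oxygen and its hydrogen at the far end.

From here the fork is plain. In path 2, `[H]/[N:2]=[N:5]\[C:9](C)=[C:6](O)O>>C[C:9]1=[N:5][NH:2][C:6]1(O)O`, the C6-N2 bond forms, and the product `C[C:9]1=[N:5][NH:2][C:6]1(O)O` contains a ring of four atoms, with both hydroxyl groups still on C6. In path 1, `[H]/[N:2]=[N:5]\[C:9](C)=[C:6](O)[OH:4]>>C/[C:9](=[N:5]/[NH2:2])[C:6](O)=[O:4]`, the N2-H4 bond forms and the O4-H4 bond breaks, and the open-chain product is `C/[C:9](=[N:5]/[NH2:2])[C:6](=[O:4])O`. The skeleton responds alike in the two drawings: C6-C9 drops to a single bond, C9-N5 rises to a double bond, and N5-N2 drops to a single bond. Path 1 adds one change of its own, in that C6-O4 rises to a double bond.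

The forecaster reasoned that a hydrogen handed from oxygen to nitrogen around a conjugated six-membered array should be intrinsically easy. It reasoned that the gain of a carbonyl group would keep that barrier small. The closure to a small ring was thought to be costly through the loss of conjugation and a twisted saddle point. The forecaster expected that path 1 would have the clearly lower barrier.

For what comes next, energies are given in electronic energy at ωB97M-V/def2-TZVP//B3LYP-D3(BJ)/def2-SVP in the gas phase, unless something else is named, and a barrier is counted from the minimum at the reactant end of the path. On the ranking of the two barriers, the blind forecast that path 1 would have the lower barrier holds: the barrier in electronic energy above the minimum at the reactant end of the path at ωB97M-V/def2-TZVP//B3LYP-D3(BJ)/def2-SVP in the gas phase on path 2, 34.0 kcal/mol, is higher than that on path 1, 14.9 kcal/mol. The blind forecast of 18.0 kcal/mol for the gap by which path 1 would lie below the other, both barriers taken in electronic energy above the minimum at the reactant end of the path at ωB97M-V/def2-TZVP//B3LYP-D3(BJ)/def2-SVP in the gas phase, came out 1.1 kcal/mol too small, which counts as a hit.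

The saddle points themselves can now be examined, and the bond orders are of Wiberg's kind, in the IAO basis, at B3LYP-D3(BJ)/def2-SVP. In path 2 the reacting atoms form a ring of four atoms, and the optimised structure has C6-N2 at 2.18 Å at the transition state of path 2; by the bond orders, C6-N2 has made 46% of its change in bond order. In path 1 the reacting atoms form a ring of six atoms, and the saddle point shows lengths of 1.40 Å for N2-H4 and 1.17 Å for O4-H4 at the transition state of path 1. For the hydrogen in flight, N2-H4 has made 41% of its change in bond order, and O4-H4 has made 43% of its change in bond order. As to the sequence of these two events, at the transition state of path 1, O4-H4 and N2-H4 are about equally far along. Regarding position along the coordinate, the transition state is central in both paths.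

The two ends of each path remain to be set side by side: the reaction energy in electronic energy between the minima at the two ends of the path at ωB97M-V/def2-TZVP//B3LYP-D3(BJ)/def2-SVP in the gas phase on path 2, -7.8 kcal/mol, is higher than that on path 1, -40.9 kcal/mol.

Finally the barriers from the common starting minimum: in the calculation the barrier in electronic energy above the minimum at the reactant end of the path at ωB97M-V/def2-TZVP//B3LYP-D3(BJ)/def2-SVP in the gas phase of path 2 lies 19.1 kcal/mol above that of path 1, and path 1 is favoured over path 2, of the paths computed.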